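Which groups sit on the reacting atoms of `O=C(C[N+:5]([B-:7](F)(F)[CH2:2][CH:6]=[CH2:1])=[CH2:4])C(F)(F)F>>O=C(C[N:5]([B:7](F)F)[CH2:4][CH2:1][CH:6]=[CH2:2])C(F)(F)F`? On the left stands one molecule. B7 bears two fluorines and an allyl chain, attached through C2, with C6 as its middle carbon and C1 as its terminal methylene. N5 is bound to B7, carries a methylene with a trifluoroacetyl group, and holds C4, a bare methylene end, by a double bond. The formal charges are plus on N5 and minus on B7.

The step drawn here, read from left to right, is a transfer of the allyl group from boron to the imine carbon within the adduct of an allylborane with an imine, over a ring of six, giving an aminoborane.

Which bond is new on the product side? C1-C4 forms, joining the terminal carbon of the allyl chain to the methylene end on nitrogen. The six atoms C4, N5, B7, C2, C6 and C1 make up the ring, and C1-C4 is the bond that closes it.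

Which bond is gone? C2-B7 breaks, and the allyl chain parts from boron at the carbon through which it was attached.

What becomes of the two double bonds on the left? N5-C4 drops to a single bond. C1-C6 drops to a single bond as well, and C6-C2 rises to a double bond.

What stands on the right? Again one molecule, now with formal charges on neither N5 nor B7. Its nitrogen carries a chain of four carbons, in the sequence C4, C1, C6, C2, and C2 is now the terminal methylene of an alkene.

Energies, geometries and harmonic frequencies alike come from B3LYP-D3(BJ)/def2-SVP, gas phase; a reaction energy here is the product side's energy less the reactant side's, taken between the reactant and the product, each at its lowest located minimum; in this class one molecule becomes another.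

In electronic energy the reaction energy is -29.6 kcal/mol, with zero-point energy -27.5 kcal/mol: this step's correction comes to +2.1 kcal/mol.

Zero-point energy is what vibrations hold even at absolute zero, and the correction is its change from the reactant side to the product side; as many molecules leave as entered, and what changes is how stiff the vibrations are.

Taking every class together, over 17,607 computed steps in which one molecule becomes another, none larger than 26 non-hydrogen atoms, the middle one of the corrections is 0.0 kcal/mol; four in five stay between -0.9 kcal/mol and +1.9 kcal/mol; where no class is known, the rule by the count of molecules adds nothing to the electronic reaction energy; keep a margin of 1.9 kcal/mol.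

Taken by itself, this class has 192 counted steps with a median correction of +1.8 kcal/mol, and +1.5 kcal/mol to +2.1 kcal/mol holds four in five; this step lies at the upper end of that range.

To estimate the reaction energy with zero-point energy of a further step of this class, add 1.8 kcal/mol to its electronic reaction energy and allow a margin of 0.3 kcal/mol, that range's farthest reach from its median, which covers at least four in five of the counted steps; what the margin covers is the correction's spread, not the error of a reaction energy.

This step by the count of molecules: -29.6 kcal/mol unchanged, against -27.5 kcal/mol from the calculation, a gap of 2.1 kcal/mol, outside the count's margin of 1.9 kcal/mol.

By the class's rule the estimate is -29.6 kcal/mol plus 1.8 kcal/mol, or -27.8 kcal/mol: a gap of 0.3 kcal/mol to the computed -27.5 kcal/mol, inside that rule's margin of 0.3 kcal/mol; here the class's rule comes nearer.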